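`C[C:2]1=[CH:8][CH:7]=[C:3](c2ccc(Cl)cc2)[CH2:6][S:1](=O)(=O)[CH2:5]1`

Two methylene carbons, C5 and C6, stand on the sulfonyl sulfur S1 in the step drawn as `C[C:2]1=[CH:8][CH:7]=[C:3](c2ccc(Cl)cc2)[CH2:6][S:1](=O)(=O)[CH2:5]1>>C[C:2](/[CH:8]=[CH:7]\[C:3](c1ccc(Cl)cc1)=[CH2:6])=[CH2:5].O=[S:1]=O`. The step drawn here, read from left to right, is a cheletropic loss of sulfur dioxide from a 2,7-dihydrothiepine 1,1-dioxide to a hexa-1,3,5-triene whose middle double bond is cis along the chain.

What surrounds these atoms in the reactant? Its ring has seven members, one sulfur and six carbons. C5 is bonded to C2, which carries a methyl group, and C6 is bonded to C3, which carries a para-chlorophenyl group. S1 bears two oxygens, each drawn with a double bond. C2 is double-bonded to C8 and C3 to C7, while a single bond joins C7 to C8. Each of these two inner carbons, C7 and C8, bears one hydrogen.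

Which bonds change? C6-S1 breaks and C5-S1 breaks, which frees the sulfur with its two oxygens. Along the carbon framework, C6-C3 rises to a double bond, C7-C8 rises to a double bond and C2-C5 rises to a double bond. C3-C7 drops to a single bond and C8-C2 drops to a single bond.

What is new in the products? The ring is open in `[CH2:5]=[C:2](C)/[CH:8]=[CH:7]\[C:3](=[CH2:6])c1ccc(Cl)cc1`: C5 and C6 are now the two methylene ends of a six-carbon chain. The second product is `O=S=O`.

The geometries come from B3LYP-D3(BJ)/def2-SVP; the barriers, electronic energies in the gas phase, count from the reactant at its lowest located minimum. At B3LYP-D3(BJ)/def2-SVP this step's barrier is 23.2 kcal/mol, at ωB97M-V/def2-TZVP 39.7 kcal/mol: a move by +16.5 kcal/mol. That move has a median of +16.9 kcal/mol in its class (109 steps computed alike) and runs from +16.1 kcal/mol to +17.3 kcal/mol in eight of ten: this step lies inside that span. What carries over to a next step computed alike is the barrier at B3LYP-D3(BJ)/def2-SVP plus the class's median, with an allowance of 0.8 kcal/mol, as an estimate of the barrier at ωB97M-V/def2-TZVP: it held in eight of ten or more of these steps. With nothing added this step's barriers at B3LYP-D3(BJ)/def2-SVP and at ωB97M-V/def2-TZVP lie 16.5 kcal/mol apart; the class's median added gives a sum of 40.1 kcal/mol, 0.4 kcal/mol away: within the allowance. The 109 steps counted include this step.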